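`COC[C:1](=[CH2:9])[N-:2][N+:6]#[C:4]C`

Which bonds have to be made and broken, from C4-C9 to C1-C9, when `COC[C:1](=[CH2:9])[N-:2][N+:6]#[C:4]C>>COC[C:1]1=[N:2][N:6]=[C:4](C)[CH2:9]1` runs from left to right?

As drawn, from left to right, this step is a 1,5-electrocyclisation of an N-vinyl nitrile imine.

C4-C9 is the one new bond, and no bond breaks outright. Three further bonds change as drawn: C4-N6 drops from a triple to a double bond, C1-C9 drops to a single bond, and N2-C1 rises to a double bond. N2 and N6 are joined by a single line on both sides of the arrow. One molecule stands on each side, made of the same atoms.

Now look at the atoms as they stand in the reactant, `[CH2:9]=[C:1](COC)[N-:2][N+:6]#[C:4]C`. Its reacting atoms form an open chain of five, running from C9 through C1, N2 and N6 to C4. C9 is a terminal methylene end, doubly bonded to C1. C1 bears a methoxymethyl group as well as its bonds to C9 and N2, and that group joins C1 through its own methylene carbon. N2 carries the formal negative charge and has two neighbours, C1 and N6. N6 carries the formal positive charge and is triply bonded to C4. C4 bears a methyl group and has N6 as its one other neighbour. The two ends of the chain, C4 and C9, are the atoms that have to meet. None of the bonds inside the methoxymethyl group or the methyl group on C4 stands among those that change.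

The product, `COC[C:1]1=[N:2][N:6]=[C:4](C)[CH2:9]1`, is a neutral five-membered ring of two nitrogens and three carbons, with C9 as its methylene between C1 and C4, and the two formal charges are gone.

B3LYP-D3(BJ)/def2-SVP for energies, geometries and harmonic frequencies alike, an ideal gas at 298.15 K and 1 atm; in this class one molecule passes through the saddle point, and barriers count from the reactant at its lowest located minimum. The Gibbs free energy of activation is the electronic barrier plus the changes in zero-point energy and thermal enthalpy, plus the entropy term, which is minus the temperature times the change in entropy. This reaction's barrier: 17.4 kcal/mol in electronic energy, 17.5 kcal/mol in free energy; the correction is +0.1 kcal/mol. By itself the entropy term is +1.6 kcal/mol: on one molecule's way to the saddle point, translation and nearly all rotation stay as they were. 99 reactions of the class are counted: their median correction is +0.7 kcal/mol, and four of five run from -0.1 kcal/mol to +1.2 kcal/mol; here it lies inside that range. Among these reactions a correction of +0.7 kcal/mol brought the electronic barrier to the one in free energy, within a margin of 0.8 kcal/mol, in at least four cases in five. 17.4 kcal/mol plus 0.7 kcal/mol makes 18.1 kcal/mol; computed: 17.5 kcal/mol; the gap, 0.6 kcal/mol, lies inside the margin.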